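In `CC[CH:4]=[C:3]=O.CC(C)[CH:7]=[C:9]=O>>CC[C@H:4]1[C:3](=O)[C@H:7](C(C)C)[C:9]1=O`, C4-C9 forms and C3-C7 forms: these are the two new bonds that have to be made. C4-C3 drops to a single bond, and C7-C9 drops to a single bond. Each new bond joins the carbon bearing the alkyl group in one molecule to the oxygen-bearing carbon of the other. C3 and C9 keep their oxygen atoms, C4 keeps the ethyl group and C7 keeps the isopropyl group.

The product holds a four-membered ring, in which ketone carbons alternate with carbons that carry the alkyl groups. As drawn, from left to right, this step is a [2+2] cycloaddition of two ketenes to a cyclobutane-1,3-dione.

What is open? How high does the saddle point between these structures stand, from which zero is that height reckoned, and how far does the figure move when the method or the surroundings change?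

Take the height. Barriers are counted from the separated molecules; unless something else is named they are given in electronic energy, in the gas phase, at ωB97M-V/def2-TZVP//B3LYP-D3(BJ)/def2-SVP. On that count the step has a barrier in electronic energy above the separated molecules at ωB97M-V/def2-TZVP//B3LYP-D3(BJ)/def2-SVP in the gas phase that comes to 17.8 kcal/mol.

Where else can the count begin? The calculation assigns the step a barrier in electronic energy above the complex of the two partners at ωB97M-V/def2-TZVP//B3LYP-D3(BJ)/def2-SVP in the gas phase that comes to 20.5 kcal/mol.

And how far apart do the two zeros lie where the geometries were optimised? Counted from the complex of the two partners the barrier in electronic energy at B3LYP-D3(BJ)/def2-SVP in the gas phase is 3.9 kcal/mol higher than counted from the separated molecules. The depth of the complex is no sharp number here: in a double-zeta basis close partners borrow each other's basis functions, and that lowers both the complex and the transition state by a few kcal/mol against the separated molecules.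

What happens when the method changes and the structures stay as they are? Keeping the structures of the saddle point and of the minima on both sides as B3LYP-D3(BJ)/def2-SVP gave them, the barrier in electronic energy above the separated molecules in the gas phase is 14.0 kcal/mol at B3LYP-D3(BJ)/def2-SVP, 12.8 kcal/mol at B3LYP-D3(BJ)/6-31G(d), 12.6 kcal/mol at PBE0-D3(BJ)/def2-TZVP, 16.1 kcal/mol at ωB97X-D/def2-SVP and 17.8 kcal/mol at ωB97M-V/def2-TZVP. Three of these values can also be read as shifts away from the method that supplied the geometries. In electronic energy in the gas phase, the change from B3LYP-D3(BJ)/def2-SVP to B3LYP-D3(BJ)/6-31G(d)//B3LYP-D3(BJ)/def2-SVP lowers the barrier, counted from the separated molecules, by 1.2 kcal/mol. Next, in electronic energy in the gas phase, the change from B3LYP-D3(BJ)/def2-SVP to PBE0-D3(BJ)/def2-TZVP//B3LYP-D3(BJ)/def2-SVP lowers the barrier, counted from the separated molecules, by 1.4 kcal/mol. Lastly, in electronic energy in the gas phase, the change from B3LYP-D3(BJ)/def2-SVP to ωB97X-D/def2-SVP//B3LYP-D3(BJ)/def2-SVP raises the barrier, counted from the separated molecules, by 2.1 kcal/mol.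

What remains is the surroundings of the reacting pair. The calculation treats two solvents, each with two continuum models. Going from the gas phase to a conductor-like polarizable continuum model of toluene at B3LYP-D3(BJ)/def2-SVP, in electronic energy, lowers the barrier, counted from the separated molecules, by 3.1 kcal/mol. With the second model of that solvent, going from the gas phase to the SMD (solvation model based on density) continuum model of toluene at B3LYP-D3(BJ)/def2-SVP, in electronic energy, lowers the barrier, counted from the separated molecules, by 2.2 kcal/mol. Going from the gas phase to a conductor-like polarizable continuum model of acetonitrile at B3LYP-D3(BJ)/def2-SVP, in electronic energy, lowers the barrier, counted from the separated molecules, by 5.9 kcal/mol. With the second model of that solvent, going from the gas phase to the SMD (solvation model based on density) continuum model of acetonitrile at B3LYP-D3(BJ)/def2-SVP, in electronic energy, lowers the barrier, counted from the separated molecules, by 5.9 kcal/mol.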